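In `COC(=O)C[N:3]=[C:10]=[N:7]C.C[C:6](=[O:1])[OH:8]>>COC(=O)C[NH:3]/[C:10](=[N:7]/C)[O:1][C:6](C)=[O:8]`, N3-H8 and C10-O1 have to be made and O8-H8 has to be broken.

As drawn, from left to right, this step is an addition of a carboxylic acid to a carbodiimide over a ring of six, giving the O-acylisourea.

What are the two molecules on the left? One is the carbodiimide, with C10 between N3 and N7 and a double bond to each. N7 carries a methyl group; N3 carries a methylene group that leads on to a methyl ester. The other is the carboxylic acid, whose C6 bears a methyl group, the doubly bonded O1, and O8 with H8 on it.

Which atom goes where? H8 passes from O8 to N3, and O1 becomes the oxygen bound to C10.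

What becomes of the double bonds at the reacting atoms? C6-O8 rises to a double bond, O1-C6 drops to a single bond, and N3-C10 drops to a single bond.

What stands on the right? A single molecule, in which C10 is bonded to three atoms: N3, O1 and, doubly, N7. N3 is bonded to the former H8, C10 and the methylene carbon. O1 bridges C10 and C6, and O8 is now the carbonyl oxygen on C6.

Both levels are run on one set of geometries, from B3LYP-D3(BJ)/def2-SVP; by reaction energy is meant the difference between the separate, relaxed molecules of the two sides; the energies are electronic, in the gas phase.

This step's reaction energy is -17.5 kcal/mol at M06-2X/def2-TZVP and -18.5 kcal/mol at ωB97M-V/def2-TZVP: a shift of -1.0 kcal/mol.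

Among the 49 steps counted for this class, the same change of level shifts the reaction energy by -1.0 kcal/mol in the median, by -1.3 kcal/mol to -0.8 kcal/mol in eight of ten; among those counted, this step lies inside that span.

On a further step of the class, take 1.0 kcal/mol off its reaction energy at M06-2X/def2-TZVP to estimate the one at ωB97M-V/def2-TZVP, usually to within 0.3 kcal/mol, as far as that span reaches from the median; it is the shift's spread that the margin measures: how near either level comes to the true value is another matter.

On this step -17.5 kcal/mol less 1.0 kcal/mol gives -18.5 kcal/mol, which is the value computed at ωB97M-V/def2-TZVP to the tenth.

How often such an estimate holds was counted on some computed cases of the class; for further cases it may hold less often.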